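Notes to self on a pair of reactions that differ in one group. The amino member is `C=[C:8](C)[CH:7](C)[OH:1].[H]/[N:6]=[CH:3]\N>>C[CH:7]=[O:1].C=[C:8](C)[CH:3](N)[NH2:6]` and the methyl member is `[H]/[N:6]=[CH:3]\C.C=[C:8](C)[CH:7](C)[OH:1]>>C[CH:7]=[O:1].C=[C:8](C)[CH:3](C)[NH2:6]`. Reading the drawings: the alcohol `C=[C:8](C)[CH:7](C)[OH:1]` is the same in both. Its carbinol carbon C7 bears a methyl group, the hydroxyl oxygen O1 and the alkene carbon C8, and O1 bears H1. The other reactant is an imine with N6 doubly bonded to C3. The varied group sits directly on C3, an atom that gains a bond, and one atom away from N6. In `[H]/N=C\N` that group is amino, in `[H]/N=C\C` it is methyl.

Between reactants and products C8-C3 forms and H1-N6 forms, while C7-C8 breaks and O1-H1 breaks. C7-O1 rises to a double bond, giving acetaldehyde, and C3-N6 drops to a single bond. The reacting atoms form a ring of six atoms at the transition state.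

What would one expect from the structures alone? The forecaster reasoned that the lone pair of the amino group conjugates into the carbon-nitrogen double bond. It reasoned that this would make N6 the stronger base and help the transfer of H1, but that it would also make C3 a poorer place for C8 to attack. The forecaster argued that this conjugation would stabilise the reactant and would be lost once C3 is saturated in the product. The forecaster judged that loss to outweigh the gain at nitrogen. The methyl group was thought to donate only weakly, and C3 should then remain a good acceptor. The forecaster expected the methyl member to have the lower barrier.

Convention for what comes next: unless something else is named, an energy here is an electronic energy at B3LYP-D3/TZVP in the gas phase, and a barrier is counted from the separate reactants, each as the data set optimised it on its own. The energies are the RGD1 data set's own, at B3LYP-D3/TZVP; the set assigned each saddle point to its reaction with a trained classifier and reports no path followed from any of them at a DFT level; bond orders and charges are ours, at B3LYP-D3(BJ)/def2-SVP on the data set's geometries. On which member: the blind forecast that the methyl member would have the lower barrier holds: the barrier in electronic energy at B3LYP-D3/TZVP in the gas phase (above the separate reactants, each as the data set optimised it on its own) for the amino member, 47.0 kcal/mol, is higher than that for the methyl member, 43.8 kcal/mol. As for the size of the gap, the blind forecast of 3.0 kcal/mol for the gap by which the methyl member would lie below the other, both barriers taken in electronic energy at B3LYP-D3/TZVP in the gas phase (above the separate reactants, each as the data set optimised it on its own), came out 0.2 kcal/mol too small, which counts as a hit. From one member to the other, the barrier in electronic energy at B3LYP-D3/TZVP in the gas phase (above the separate reactants, each as the data set optimised it on its own) of the amino member lies 3.2 kcal/mol above that of the methyl member.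

Now the two transition states, side by side. A word on the quantities: the charges are IAO charges and the bond orders are of Wiberg's kind, in the IAO basis, at B3LYP-D3(BJ)/def2-SVP on the data set's geometries. The group stands on C3. The bond to ask about is C8-C3. For the amino member, at the transition state of the amino member, C8-C3 is less advanced than H1-N6, and O1-H1 is further along than C8-C3 at the transition state of the amino member. For the methyl member, at the transition state of the methyl member, C8-C3 is less advanced than H1-N6, and at the transition state of the methyl member, C8-C3 is less advanced than O1-H1. Next the breaking carbon-carbon bond. In the amino case O1-H1 is further along than C7-C8 at the transition state of the amino member; in the methyl case O1-H1 is further along than C7-C8 at the transition state of the methyl member. Looking over the whole ring, the two members are about the same in the mean share of their change in bond order that the four forming and breaking bonds have made, the charge on H1 and the synchronicity, all at the transition state.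

What differs sits in the charges on the two carbons that become bonded. At the substituted carbon, the charge on C3 at the transition state of the methyl member, 0.09 e, is more negative than that at the transition state of the amino member, 0.18 e. At its partner, the charge on C8 at the transition state of the amino member, -0.14 e, is more negative than that at the transition state of the methyl member, -0.06 e. For the energy between the two sides, the reaction energy in electronic energy at B3LYP-D3/TZVP in the gas phase (between the molecules of the two sides, each as the data set optimised it on its own) for the amino member, 2.3 kcal/mol, is higher than that for the methyl member, -6.5 kcal/mol.

Which charge goes along with the barrier in this pair? In this pair the lower barrier in electronic energy at B3LYP-D3/TZVP in the gas phase goes with the less negative charge on C8 at the transition state.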